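Which bonds have to be made and broken in `CC(C)C[C:3]1=[CH:10][CH:2]=[CH:7][CH2:9][S:1](=O)(=O)[CH2:5]1>>CC(C)C[C:3](/[CH:10]=[CH:2]\[CH:7]=[CH2:9])=[CH2:5].O=[S:1]=O`, and which molecules stand on each side?

C9-S1 and C5-S1 are the two bonds that break, and the new bonding lies between carbons that are already neighbours. The step drawn here, read from left to right, is a cheletropic loss of sulfur dioxide from a 2,7-dihydrothiepine 1,1-dioxide to a hexa-1,3,5-triene whose middle double bond is cis along the chain. The left side is a single molecule built on a seven-membered ring of one sulfur and six carbons. S1 bears two doubly bonded oxygens and has C9 and C5 as its ring neighbours. C9 and C5 are both methylene groups; C9 is bonded to C7, and C5 to C3. C3 also carries an isobutyl group, and C7 carries one hydrogen. The ring holds two double bonds, C7-C2 and C10-C3, joined through the single bond C2-C10. On the right stand two molecules. S1 leaves with its two oxygens as sulfur dioxide. The other molecule is an open chain of six carbons, running C9, C7, C2, C10, C3, C5, with the isobutyl group as a branch on C3. C9-C7 rises to a double bond, C2-C10 rises to a double bond, and C3-C5 rises to a double bond, with methylene ends at C9 and C5. C7-C2 drops to a single bond, and C10-C3 drops to a single bond.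

Electronic energies in the gas phase are used throughout; reaction energies are differences between the separate, relaxed molecules of the two sides; the two levels differ in how the energy is computed, not in the structures: the geometries are those of B3LYP-D3(BJ)/def2-SVP. The reaction energy of this step is 18.0 kcal/mol at B3LYP-D3(BJ)/def2-SVP, 20.1 kcal/mol at B3LYP-D3(BJ)/def2-TZVP; the shift is +2.1 kcal/mol. Within the class, over 137 counted steps, the same change of level shifts the reaction energy by +3.2 kcal/mol in the median, by +1.7 kcal/mol to +3.9 kcal/mol in eight of ten; this step, one of those counted, lies inside that span. For a further step in this class, the estimate of the reaction energy at B3LYP-D3(BJ)/def2-TZVP is the value at B3LYP-D3(BJ)/def2-SVP plus 3.2 kcal/mol; 1.5 kcal/mol is the margin (how far that span reaches from its median); it is the shift's spread that the margin measures: how near either level comes to the true value is another matter. Applied to this step, the rule turns 18.0 kcal/mol into 21.2 kcal/mol (plus 3.2 kcal/mol); the calculation at B3LYP-D3(BJ)/def2-TZVP has 20.1 kcal/mol; the difference, 1.1 kcal/mol, is inside the margin; taken over unchanged, the value at B3LYP-D3(BJ)/def2-SVP would lie 2.1 kcal/mol from the one at B3LYP-D3(BJ)/def2-TZVP.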